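Groups first, straight off the drawing: `C1COC([C:4]2=[CH:6][C@H:8]3O[C@@H:3]2[CH:9]=[CH:7]3)O1>>[CH:7]#[CH:9].C1COC([c:4]2[cH:3]o[cH:8][cH:6]2)O1`.

The step drawn here, read from left to right, is a retro-Diels-Alder loss of an alkyne from a 7-oxanorbornadiene to a furan.

C3 and C8 are the two bridgehead carbons of the reactant, spanned by the ring oxygen. The one substituent is a dioxolane acetal on C4, the alkene carbon next to C3; its alkene partner C6, next to C8, carries a hydrogen. Counting along the ring, the acetal carbon is two bonds from C3 and three bonds from C8. The other alkene, C7 and C9, has no substituent, just one hydrogen on each carbon, with C9 bonded to C3 and C7 bonded to C8. Those two links are the ones that go: C3-C9 breaks and C8-C7 breaks. No bond forms between atoms that were apart on the left. C7 and C9 leave as acetylene, the alkyne of the right-hand side, and C7-C9, drawn double in the reactant, is drawn triple there. The other product is a furan, a five-membered ring with one oxygen, carrying the dioxolane on a beta carbon. Drawn with alternating ring bonds, C4-C6 drops to a single bond, C3-C4 rises to a double bond and C6-C8 rises to a double bond.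

In this class one molecule becomes two; a reaction energy here is the product side's energy less the reactant side's, taken between the separate, relaxed molecules of the two sides; everything here is at B3LYP-D3(BJ)/def2-SVP in the gas phase, the geometries and harmonic frequencies too. A correction of -4.2 kcal/mol leads from this step's reaction energy of 14.6 kcal/mol in electronic energy to 10.4 kcal/mol with zero-point energy. Zero-point energy is what vibrations hold even at absolute zero; where one molecule splits, some of its vibrations turn into translation and rotation of the two parts, which takes from the product side's zero-point energy. Class aside, over 8,144 computed steps in which one molecule becomes two, none larger than 24 non-hydrogen atoms, the corrections centre on a median of -3.8 kcal/mol, with four in five between -5.0 kcal/mol and -2.4 kcal/mol; without a class to go by, the estimate is the electronic reaction energy less 3.8 kcal/mol, give or take 1.4 kcal/mol. The 242 steps counted for this class have their median correction at -3.8 kcal/mol, and four in five of the corrections lie between -4.4 kcal/mol and -3.0 kcal/mol; this step lies inside that range. To estimate the reaction energy with zero-point energy of a further step of this class, take 3.8 kcal/mol off its electronic reaction energy and allow 0.8 kcal/mol (how far that range reaches from its median); what the margin covers is the correction's spread, not the error of a reaction energy. For this step the count of molecules alone leads to 10.8 kcal/mol, the calculation to 10.4 kcal/mol: a gap of 0.4 kcal/mol, inside the count's margin of 1.4 kcal/mol. With the class known, 14.6 kcal/mol less 3.8 kcal/mol comes to 10.8 kcal/mol, which leaves 0.4 kcal/mol to the computed 10.4 kcal/mol, inside the class's margin of 0.8 kcal/mol; on this step neither rule is the closer.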